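`C1CC1/[CH:9]=[S+:3]/[O-:8].COC(=O)C[C:6]#[CH:2]`

Any discussion of this case starts from the groups on the atoms that react. On the sulfine, C9 bears a cyclopropyl group and one hydrogen and is drawn doubly bonded to S3, which carries the formal positive charge. O8, bonded to S3, carries the formal negative charge. On the alkyne, C2 is the terminal carbon and bears one hydrogen, while C6 bears a methylene group. That methylene group separates C6 from the ester group, a methyl ester. The step as drawn is `C1CC1/[CH:9]=[S+:3]/[O-:8].COC(=O)C[C:6]#[CH:2]>>COC(=O)C[C:6]1=[CH:2][C@H:9](C2CC2)[S:3][O:8]1`.

As drawn, from left to right, this step is a 1,3-dipolar cycloaddition of a sulfine (a thiocarbonyl oxide) to an alkyne. This sulfine has two forms, and this step starts from the one with the larger group on carbon across from the oxygen; its barrier and reaction energy count from that form alone.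

Reading the two sides against each other gives the bonds at stake. C9-C2 forms, joining the carbon that bears the cyclopropyl group to the terminal alkyne carbon. O8-C6 forms, joining the oxygen to the carbon that bears the methylene group. C9-S3 drops to a single bond. C2-C6 is drawn triple on the left and double on the right. The product as drawn holds a five-membered ring of C6, C2, C9, S3 and O8, with the cyclopropyl group and one hydrogen on C9 and the methylene group on C6.

What the drawing leaves open belongs to the calculation. The setting, unless another is named: electronic energy, B3LYP-D3(BJ)/def2-SVP, the gas phase, with a barrier measured from the complex of the two partners. Bond orders are Wiberg bond orders in the IAO basis.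

Where does the transition state lie? The transition state lies at 36% of the stretch of the path in which the bonds change. The atoms to look at there are C9 with C2 and O8 with C6: at 36% of the stretch of the path in which the bonds change, the electronic energy at B3LYP-D3(BJ)/def2-SVP in the gas phase is 21.2 kcal/mol above the complex of the two partners, with C9-C2 at 2.15 Å (bond order 0.38), O8-C6 at 2.21 Å (0.26).

What barrier does that saddle point carry? The calculation finds a 21.2 kcal/mol barrier in electronic energy above the complex of the two partners at B3LYP-D3(BJ)/def2-SVP in the gas phase. Beside it stands a 26.8 kcal/mol barrier in electronic energy above the complex of the two partners at ωB97M-V/def2-TZVP//B3LYP-D3(BJ)/def2-SVP in the gas phase.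

Two bonds form in this step, C9-C2 and O8-C6, and the discussion turns to their progress at the saddle point. How far have they come? The two forming bonds have made 31% of their change in bond order at the transition state, on average: by that measure (under 40% early, over 60% late) it is early; where it lies on the way, in per cent of the stretch, is another measure. The path has a single stage.

Attention then stays on C9-C2 and O8-C6: at 96% of the stretch of the path in which the bonds change, the electronic energy at B3LYP-D3(BJ)/def2-SVP in the gas phase is 35.4 kcal/mol below the complex of the two partners, with C9-C2 at 1.58 Å (bond order 0.98), O8-C6 at 1.46 Å (0.96).

The path goes on beyond the point at 96% of that stretch: the energy there is still 19.4 kcal/mol above the minimum at the product end of the path. The step as a whole carries a reaction energy that comes to -54.8 kcal/mol in electronic energy between the minima at the two ends of the path at B3LYP-D3(BJ)/def2-SVP in the gas phase. A basis as small as def2-SVP describes oxidised sulfur poorly. B3LYP-D3(BJ)/def2-SVP puts this step's reaction energy too low: on the same geometries ωB97M-V/def2-TZVP gives -46.9 kcal/mol.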